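`C[C:9]#[N+:5][CH2-:2].C/[N:7]=[CH:8]/CC(F)F>>C[C:9]1=[N:5][CH2:2][N:7](C)[C@@H:8]1CC(F)F`

`C[C:9]#[N+:5][CH2-:2].C/[N:7]=[CH:8]/CC(F)(F)F>>C[C:9]1=[N:5][CH2:2][N:7](C)[C@@H:8]1CC(F)(F)F`

The two reactions shown share their class: either one, taken from left to right as drawn, is a 1,3-dipolar cycloaddition of a nitrile ylide to an imine.

Both reactions start from one and the same nitrile ylide, `[CH2-:2][N+:5]#[C:9]C`, whose C2 is a methylene end with a formal negative charge, whose N5 bears a formal positive charge, and whose C9 carries a methyl group and a triple bond to N5. Its partner on the left-hand side of the difluoromethyl member is the imine `C/[N:7]=[CH:8]/CC(F)F`, and on the left-hand side of the trifluoromethyl member the imine `C/[N:7]=[CH:8]/CC(F)(F)F`; in each, N7 carries a methyl group and a double bond to C8. The right-hand side of each member is a single molecule, a five-membered ring of C9, N5, C2, N7 and C8, free of formal charges. It has two bonds that the left-hand side lacks: C9-C8 forms and C2-N7 forms. C8-N7 drops to a single bond, and the carbon-nitrogen triple bond of the ylide is a double bond in the ring. The group that differs is the difluoromethyl group in the difluoromethyl member and the trifluoromethyl group in the trifluoromethyl member. On each side it stands one carbon off C8: C8 bears a methylene carbon, and that carbon bears the group.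

Right-hand side less left-hand side, taken between the separate, relaxed molecules of the two sides: that is either member's reaction energy; reactants and products keep their gas-phase structures, and the solvent model is applied to these in a single-point calculation; the level B3LYP-D3(BJ)/def2-SVP and electronic energy are common to the four reaction energies; lower means further towards the negative; at 1.0 kcal/mol or less apart, two reaction energies are too close to call.

The difluoromethyl member's reaction energy in the gas phase amounts to -65.1 kcal/mol, the trifluoromethyl member's to -62.9 kcal/mol; the two differ by 2.2 kcal/mol, with the difluoromethyl member the lower.

In a conductor-like polarizable continuum model of acetonitrile, -63.7 kcal/mol is computed as the reaction energy of the difluoromethyl member, -62.0 kcal/mol as that of the trifluoromethyl member; the difference comes to 1.7 kcal/mol, and the lower value belongs to the difluoromethyl member.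

On paper, the trifluoromethyl member's reaction forwards and the difluoromethyl member's backwards add up to an exchange, whose energy is the trifluoromethyl member's reaction energy less the difluoromethyl member's.

As the medium changes, the difluoromethyl member's reaction energy shifts by +1.4 kcal/mol, the trifluoromethyl member's by +0.9 kcal/mol; the difference was +2.2 kcal/mol and becomes +1.7 kcal/mol: a change of 0.5 kcal/mol.

In this class, where 41 pairs of 41 reactions are counted, a reaction energy shifts by 1.6 kcal/mol in the median, a difference by 0.4 kcal/mol (sizes only); eight in ten differences change by 0.8 kcal/mol at most; of 35 pairs with a lower member in the gas phase, that member is still the lower in the conductor-like model of acetonitrile in 35, the other one in none, and the call is too close in none; this pair was itself counted.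

Given a further pair from this class, take the difference in the conductor-like model of acetonitrile to be its value in the gas phase: within 0.8 kcal/mol of that value eight times out of ten; in 35 of the 35 ranked pairs the lower member stays the same; the 0.4 kcal/mol of a difference compares with 1.6 kcal/mol for a reaction energy on its own: at least double; the counts compare one setting with the other and give no verdict on the continuum model.

In this pair the difference changes by 0.5 kcal/mol, within the rule's 0.8 kcal/mol; the ranking is the same both times: the difluoromethyl member lies lower in the gas phase and in the conductor-like model of acetonitrile.

How often such an estimate holds was counted on some computed cases of the class; for further cases it may hold less often.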